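Look at the reaction as drawn, `C[CH:4]1[C:1](=O)[CH2:8]1>>C[CH2:4][CH:8]=[C:1]=O`, and ask what sits on the reacting atoms: C4 carries a methyl group and one hydrogen, C1 carries the carbonyl oxygen, and C8 carries two hydrogens, one of them H8. The bonds that change in this step: a carbon-hydrogen bond forms, a carbon-carbon bond breaks, a carbon-hydrogen bond breaks and a carbon-carbon single bond becomes a double bond; the members of its class, steps that start from one molecule, drawn from two public data sets and recomputed here, share this pattern. The sorting looks at the changing bonds and at which of them share an atom, at nothing beyond in the molecule; the members hold up to 10 non-hydrogen atoms. What are you looking at in the reactant? A cyclopropanone, a ring of three carbons, C1, C4 and C8, with C1 as the ketone carbon. Which hydrogen changes its carbon? H8: the C8-H8 bond breaks and the C4-H8 bond forms. And the ring? The C4-C1 bond breaks, which opens it, and the C8-C1 bond rises to a double bond. At the saddle point the reacting atoms C1, C4, C8 and H8 form a ring of four atoms. What do you have in the product? A ketene: C1 now bears two double bonds, one to C8 and one to the oxygen, C8 bears one hydrogen, and C4 bears the former H8 beside its methyl group and its other hydrogen, which makes an ethyl group on C8. Measured from the minimum at the reactant end of the path, the two barriers share one level, B3LYP-D3(BJ)/def2-SVP in the gas phase, which also gave geometries and harmonic frequencies; in this class one molecule passes through the saddle point. At absolute zero the vibrations still hold energy, the zero-point energy; its change up to the saddle point corrects the electronic barrier. With zero-point energy the barrier of this step reads 53.0 kcal/mol, in electronic energy 55.8 kcal/mol: they differ by the correction, -2.8 kcal/mol. 270 steps of the class are counted: their median correction is -3.7 kcal/mol, and four of five run from -5.7 kcal/mol to -2.9 kcal/mol; this step's correction lies over that range. The rule to carry over: electronic barrier less 3.7 kcal/mol gives the barrier with zero-point energy, within 2.0 kcal/mol for at least four in five counted steps. On this step the rule predicts 52.1 kcal/mol, the calculation finds 53.0 kcal/mol, 0.9 kcal/mol away, inside the margin; the margin is the greater distance from the median to an end of the range, so a step past the end nearer the median may still fall inside it.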